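In `O=[C:6]=[CH2:4].O=[C:9]=[CH:3]F>>O=[C:6]1[CH2:4][C:9](=O)[CH:3]1F`, the bonds to be made are C4-C9 and C6-C3, and none is drawn as broken. As drawn, from left to right, this step is a [2+2] cycloaddition of two ketenes to a cyclobutane-1,3-dione. The left-hand molecule is plain ketene, `O=[C:6]=[CH2:4]`: C6 is its oxygen-bearing carbon, doubly bonded to C4, and C4 is a methylene end. The partner is fluoroketene, `O=[C:9]=[CH:3]F`: C9 is its oxygen-bearing carbon, doubly bonded to C3, and C3 carries one hydrogen and the fluorine. C4-C9 joins the methylene end of ketene to the oxygen-bearing carbon of fluoroketene, and C6-C3 joins the oxygen-bearing carbon of ketene to the fluorine-bearing end. C4-C6 drops to a single bond, and C3-C9 drops to a single bond. The product `O=[C:6]1[CH2:4][C:9](=O)[CH:3]1F` has a new four-membered ring, with ketone groups on C6 and C9 and the fluorine on C3. Both barriers are electronic energies in the gas phase, counted from the separated molecules, on geometries from B3LYP-D3(BJ)/def2-SVP. Between B3LYP-D3(BJ)/def2-SVP and B3LYP-D3(BJ)/def2-TZVP this step's barrier moves by +0.9 kcal/mol: from 5.9 kcal/mol to 6.8 kcal/mol. The median move among 51 steps of its class computed alike is +3.1 kcal/mol; between +2.2 kcal/mol and +4.0 kcal/mol fall eight of ten moves: this step lies under the lower end of that span. What carries over to a next step computed alike is the barrier at B3LYP-D3(BJ)/def2-SVP plus the class's median, with an allowance of 0.9 kcal/mol, as an estimate of the barrier at B3LYP-D3(BJ)/def2-TZVP: eight of ten or more of the steps counted came within the allowance. If nothing is added, this step's barrier at B3LYP-D3(BJ)/def2-SVP is 0.9 kcal/mol off the one at B3LYP-D3(BJ)/def2-TZVP; the sum with the median is 9.0 kcal/mol, 2.2 kcal/mol the distance left: outside the allowance; for this one step adding the median widens the miss. None of the 51 steps counted is this step.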